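In `C1C[C@H:6]([C:9]#[N:8])N1>>C1C[C@H:6]([N+:8]#[C-:9])N1`, the bond N8-C6 has to form and the bond C9-C6 has to break.

A class here gathers steps in which the same bonds change; in this step a carbon-nitrogen bond forms and a carbon-carbon bond breaks; its fellow members are steps that start from one molecule, from two public data sets, recomputed here. The class takes in which changing bonds share an atom and leaves out all else in a structure; in size the members go up to 10 non-hydrogen atoms.

What is the reactant? It is a saturated four-membered ring of three carbons and one nitrogen, an azetidine, with six non-hydrogen atoms in the whole molecule once its substituent is counted. The ring nitrogen carries one hydrogen. The ring carbon next to that nitrogen is C6, which bears one hydrogen and a cyano group. Two methylene groups complete the ring, one bonded to C6 and one bonded to the ring nitrogen.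

Which atoms does the substituent bring to the step? It brings both of its atoms. C9 is the cyano carbon, joined to C6 by a single bond and to N8 by a triple bond. N8 is the terminal atom of the group and carries a lone pair and a formal charge of zero.

What is new in the product? C6 now bears an isocyanide group, attached through N8. N8 stands between C6 and C9 and carries a formal positive charge. C9 is now the terminal atom and carries a formal negative charge and a lone pair. The two charges cancel, and the molecule is neutral as drawn.

The two barriers told here count from the minimum at the reactant end of the path; in this class one molecule passes through the saddle point; all at B3LYP-D3(BJ)/def2-SVP, geometries and harmonic frequencies too, as an ideal gas at 298.15 K and 1 atm. The Gibbs free energy of activation is the electronic barrier plus the changes in zero-point energy and thermal enthalpy, plus the entropy term, which is minus the temperature times the change in entropy. This step has an electronic barrier of 51.0 kcal/mol; in free energy it stands at 48.2 kcal/mol: a correction of -2.8 kcal/mol. The entropy term alone comes to -0.9 kcal/mol: a single molecule keeps its translation and nearly all its rotation on the way to the saddle point. -2.0 kcal/mol is the median correction over 250 of the class's steps, and -3.3 kcal/mol to -1.3 kcal/mol holds four in five of them; the step told here lies inside that range. On a further step of the class take 2.0 kcal/mol off the electronic barrier and keep a margin of 1.3 kcal/mol: that held in at least four of five counted steps. Tried on this step: 51.0 kcal/mol with 2.0 kcal/mol taken off comes to 49.0 kcal/mol; the calculation gives 48.2 kcal/mol: 0.8 kcal/mol off, inside the margin.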